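`N#CC[CH2:3][c:5]1[n:1][o:4][c:8](=O)[o:2]1>>N#CC[CH2:3][N:1]=[C:5]=[O:2].O=[C:8]=[O:4]`

`CCC(=O)[CH2:3][c:5]1[n:1][o:4][c:8](=O)[o:2]1>>CCC(=O)[CH2:3][N:1]=[C:5]=[O:2].O=[C:8]=[O:4]`

Each of the two reactions drawn here, read from left to right, is a loss of carbon dioxide from a dioxazolone to an isocyanate (the Lossen type).

One group separates the two structures: C3 carries a cyanomethyl group in the cyanomethyl member and a propanoyl group in the propanoyl member. Each reactant contains a dioxazolone, a five-membered ring of two carbon atoms, two oxygen atoms and one nitrogen atom. Going round that ring, the labels run C5, N1, O4, C8, O2. C5 holds the side chain through the methylene carbon C3, and C8 holds a carbonyl oxygen outside the ring. The bond changes apply to both members alike. The new bond is C3-N1, and C3-C5 breaks, so the methylene carbon passes from C5 to N1. N1-O4 breaks and C8-O2 breaks, which cuts the ring into two fragments. C5-O2 rises to a double bond, and O4-C8 rises to a double bond. The changed group sits directly on C3, an atom that gains one bond and loses another. One product is the isocyanate, in which N1, C5 and O2 form a chain, with C3 on N1 and the changed group still on C3. The other product, carbon dioxide, holds C8, O4 and the carbonyl oxygen of C8.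

The energies at both levels rest on the geometries optimised at B3LYP-D3(BJ)/def2-SVP; the numbers compared are electronic energies in the gas phase; a barrier means, for both members, the height above the reactant at its lowest located minimum; which barrier is the lower is said only for gaps over 1.0 kcal/mol.

At B3LYP-D3(BJ)/def2-SVP the barrier is 38.0 kcal/mol for the cyanomethyl member and 37.8 kcal/mol for the propanoyl member; the gap, 0.2 kcal/mol, is too close to call.

The cyanomethyl member comes to a barrier of 41.0 kcal/mol at ωB97M-V/def2-TZVP, the propanoyl member to one of 42.1 kcal/mol: the cyanomethyl member has the lower one, by 1.1 kcal/mol.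

With the change of level the cyanomethyl member's barrier moves by +3.0 kcal/mol and the propanoyl member's by +4.3 kcal/mol; the gap, the propanoyl member's barrier less the cyanomethyl member's, goes from -0.2 kcal/mol to +1.1 kcal/mol: a move of 1.3 kcal/mol.

For the 269 pairs counted in this class, which 190 reactions make up, a barrier's move has a median size of 3.3 kcal/mol, a gap's move one of 0.3 kcal/mol, and eight of ten gaps move by no more than 0.7 kcal/mol; where the gap is called at B3LYP-D3(BJ)/def2-SVP, in 63 pairs, the order holds at ωB97M-V/def2-TZVP in 34, turns in 1 and is too close to call in 28; this pair is among those counted.

Turning to a further pair of the class, the gap at ωB97M-V/def2-TZVP is estimated as the gap at B3LYP-D3(BJ)/def2-SVP, plus or minus 0.7 kcal/mol in eight cases of ten; against a gap's 0.3 kcal/mol, a barrier's own median move is 3.3 kcal/mol: twice as much or more; what is counted is how the change of level carries through a pair, not the error of either level.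

The gap of this pair moves by 1.3 kcal/mol, which lies beyond the 0.7 kcal/mol of eight in ten; at B3LYP-D3(BJ)/def2-SVP the two are too close to call; at ωB97M-V/def2-TZVP the cyanomethyl member has the lower barrier.

How often such an estimate holds was counted on some computed cases of the class; for further cases it may hold less often.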